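`C[S@:6](=[N:2]S(=O)(=O)c1ccco1)[C:5](C)(C)[CH3:3]`

Notes to self, starting from the drawing. S6 carries a methyl group, a tert-butyl group bound through C5, and N2, and N2 carries a sulfonyl group with a furan ring on it. The reaction in full: `C[S@:6](=[N:2]S(=O)(=O)c1ccco1)[C:5](C)(C)[CH3:3]>>C[S:6][NH:2]S(=O)(=O)c1ccco1.C[C:5](C)=[CH2:3]`. As drawn, from left to right, this step is a syn elimination of a sulfilimine over five centres, the nitrogen taking the beta hydrogen, giving an alkene and a sulfenamide.

Now the reactant, atom by atom. S6 is a stereocentre as drawn. N2 has two neighbours, S6 and the sulfonyl sulfur. C5 is the tert-butyl carbon bound to S6; its other three bonds go to two methyl groups and to C3. C3 is one of the three methyl carbons of the tert-butyl group, and it is the one that carries the named hydrogen, H3. The five centres are H3, C3, C5, S6 and N2.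

Now the bond changes. H3 passes from C3 to N2: H3-C3 breaks and H3-N2 forms. In the same step C5-S6 breaks, and C3-C5 rises to a double bond. In the alkene, C5 carries the two methyl groups, and C3 is the methylene end. The sulfur-nitrogen bond is drawn double in the reactant and single in the sulfenamide. In that product S6 has just two neighbours, its methyl group and N2, and it carries no stereo mark. N2 has three neighbours there: S6, the former H3 and the sulfonyl sulfur.

The zero of every barrier is the reactant at its lowest located minimum; barriers are told in electronic energy, at B3LYP-D3(BJ)/def2-SVP; the geometries are those optimised in the gas phase, and a solvent model enters by single-point energies on them. This step has a barrier of 20.4 kcal/mol in the gas phase and one of 22.0 kcal/mol in a conductor-like polarizable continuum model of toluene, and the shift is +1.6 kcal/mol. With 75 steps of this class counted, this change of medium moves the barrier by +1.7 kcal/mol in the median; +0.7 kcal/mol to +2.5 kcal/mol covers eight of ten steps; this step belongs to those counted and lies within that span. Where a further step of this class comes in, the barrier in the conductor-like model of toluene is estimated as the one in the gas phase plus 1.7 kcal/mol; the margin on that is 1.0 kcal/mol (so far does the span reach from its median); the margin is on the shift alone, not on how true the continuum model is; the margin of this class is larger than half of its median shift (1.0 kcal/mol against 1.7 kcal/mol): in eight of ten counted steps the barrier shifts the same way, by +0.7 kcal/mol at one end and +2.5 kcal/mol at the other. Carried out on this step, the rule gives 20.4 kcal/mol plus 1.7 kcal/mol, that is 22.1 kcal/mol; the calculation in the conductor-like model of toluene gives 22.0 kcal/mol; the two lie 0.1 kcal/mol apart, inside the margin; with nothing added the gap would be 1.6 kcal/mol. With the geometries unchanged, a better level, ωB97M-V/def2-TZVP, gives this step a gas-phase barrier of 32.6 kcal/mol.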